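The forecaster saw the drawn structures of the two reactants and the product, the list of bonds that change, the level of theory and the medium, and it saw no number from the calculation. The height of the barrier, the distances at the saddle point and the character of the transition state lay outside its view. Partner A is `C[CH:4]=[C:5]=O`, which bears C4 and C5, and partner B is `CC(C)(C)[CH:7]=[O:1]`, which bears O1 and C7. In the drawn structures C4 carries a methyl group and C7 carries a tert-butyl group. C4 is doubly bonded to C5, and C5 is doubly bonded to an oxygen of its own. C7 is doubly bonded to O1. Two bonds form, C4-C7 and C5-O1, while C4-C5 and C7-O1 each drop to a single bond. The product as drawn holds a four-membered ring.

From here the discussion can only follow a line of reasoning. The forecaster reasoned that C5 was strongly electrophilic. It reasoned that O1 was the nucleophilic end of partner B. From these two readings one would expect O1 to attack C5, and the forecaster expected a short C5-O1 at the transition state. The forecaster expected the methyl group to make C4 a little less willing to accept C7 early. The forecaster reasoned that the tert-butyl group on C7 would keep C4-C7 long at the transition state. The forecaster pictured one new bond largely made and the other barely begun. The forecaster assumed a moderately exothermic ring closure, and it concluded that the transition state would sit in the middle of the path. The forecaster reasoned that no catalyst would assist either partner. It expected partial charge separation along the way, and it expected the barrier to be that of an uncatalysed cycloaddition closing a four-membered ring.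

Turning to the calculation, the path runs in one stage. Before any height can be quoted, the terms of the comparison need fixing: energies are given in enthalpy at PBE0-D3(BJ)/def2-SVP//B3LYP-D3(BJ)/def2-SVP in the gas phase, unless something else is named, and a barrier is counted from the complex of the two partners. How high is the step? The calculation assigns it a 21.4 kcal/mol barrier in enthalpy above the complex of the two partners at PBE0-D3(BJ)/def2-SVP//B3LYP-D3(BJ)/def2-SVP in the gas phase. The blind forecast of 29.0 kcal/mol for the barrier in enthalpy above the complex of the two partners at PBE0-D3(BJ)/def2-SVP//B3LYP-D3(BJ)/def2-SVP in the gas phase lies 7.6 kcal/mol over the calculated value. For the step as a whole there is a reaction energy in enthalpy between the minima at the two ends of the path at PBE0-D3(BJ)/def2-SVP//B3LYP-D3(BJ)/def2-SVP in the gas phase that comes to -34.0 kcal/mol. Among the frontier orbitals of the two partners, the gap from the HOMO of partner A to the LUMO of partner B at B3LYP-D3(BJ)/def2-SVP, 5.6 eV, is smaller than the gap from the HOMO of partner B to the LUMO of partner A at B3LYP-D3(BJ)/def2-SVP, 5.9 eV.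

What do the two new bonds look like at the saddle point? The optimised structure has C4-C7 at 2.41 Å at the transition state. The forecast of 2.30 Å for C4-C7 is 0.11 Å shorter than the calculated value and counts as a hit. The product end of the path has C4-C7 at 1.54 Å at the product end of the path. For the carbon-oxygen bond the optimised structure shows C5-O1 at 1.69 Å at the transition state. The forecast of 1.85 Å for C5-O1 is 0.16 Å longer than the calculated value. The product end of the path carries C5-O1 at 1.37 Å at the product end of the path.

Distances alone leave open how far each bond has changed, and that question calls for a defined scale: by bond order is meant the Wiberg bond order in the IAO basis, by charge the IAO charge, at B3LYP-D3(BJ)/def2-SVP. On this scale the saddle point has C4-C7 with a bond order of 0.30 at the transition state and C5-O1 with a bond order of 0.53. The remaining two changing bonds appear there as C4-C5 with a bond order of 1.38 and C7-O1 with a bond order of 1.41. In terms of progress, C4-C7 stands at 31% of its change in bond order, and C5-O1 stands at 50% of its change in bond order. The two forming bonds have made 40% of their change in bond order on average, with a synchronicity of 0.76 at the transition state. The blind forecast that the transition state would be central holds: the saddle point is central.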